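Which bonds have to be made, which have to change their order, and between which atoms, in `C[C:3](C)=[N+:6]=[N-:2].FC(F)(F)[C:1]#[N:9]>>C[C:3]1(C)[N:6]=[N:2][N:9]=[C:1]1C(F)(F)F`? The step drawn here, read from left to right, is a 1,3-dipolar cycloaddition of a diazo compound to a nitrile.

C3-C1 and N2-N9 are the two bonds to be made, and every atom of both molecules stands in the product. The diazo compound offers a chain of three atoms: C3, N6 and N2. C3 is the diazo carbon and carries two methyl groups. It is joined by a double bond to the central N6, which bears the formal positive charge. N6 is joined in turn by a double bond to the terminal N2, which bears the formal negative charge. The nitrile offers two reacting atoms, C1 and N9, joined by a triple bond. C1 carries the trifluoromethyl group, and N9 is the terminal atom of this molecule.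

The two ends of the diazo chain bond to the two atoms of the nitrile. The diazo carbon C3 takes the nitrile carbon C1 in the new bond C3-C1. The terminal nitrogen N2 takes the nitrile nitrogen N9 in the new bond N2-N9. C3-N6 drops to a single bond. C1-N9, a triple bond in the nitrile, is a double bond as drawn in the product. N6-N2 is drawn as a double bond on both sides of the arrow.

The product is an uncharged ring of five atoms: C3, N6, N2, N9 and C1. C3 now bears four single bonds, to its two methyl groups, to N6 and to C1. C1 bears the trifluoromethyl group, the bond to C3 and the double bond to N9.

Both barriers count from the separated molecules, at B3LYP-D3(BJ)/def2-SVP in the gas phase, with geometries and harmonic frequencies of that level; in this class two molecules meet at the saddle point. The energy that vibrations keep at absolute zero, the zero-point energy, differs between starting point and saddle point: that difference is added. 3.9 kcal/mol in electronic energy, 5.3 kcal/mol with zero-point energy: a correction of +1.4 kcal/mol. Four in five of 47 counted reactions of the class show a correction from +0.9 kcal/mol to +1.8 kcal/mol, median +1.4 kcal/mol. A margin of 0.5 kcal/mol around the electronic barrier plus 1.4 kcal/mol took in at least four in five of these reactions: keep it for a further reaction. Here: 5.3 kcal/mol by the sum, 5.3 kcal/mol by the calculation: 0.0 kcal/mol apart, inside the margin.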